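Start at the reactant end of the path, where no bond has yet started to change, and read the step as drawn: `C[C:7]#[N+:3][N-:1]/[C:8](C)=[N:5]/c1ccccc1>>C[c:7]1[n:3][n:1][c:8](C)[n:5]1-c1ccccc1`. As drawn, from left to right, this step is a ring closure of an N-imidoyl nitrile imine to a 4H-1,2,4-triazole.

The reactant is one open chain, and the five atoms that matter here run along it in the order C7, N3, N1, C8, N5. C7 carries a methyl group and is drawn with a triple bond to N3. N3 bears a formal positive charge and its neighbour N1 a formal negative charge, so the molecule as a whole is neutral. N1 is joined to C8 by a single bond. C8 carries the other methyl group and is drawn with a double bond to N5. N5 carries a phenyl ring, bound directly to the nitrogen. None of the five atoms bears a hydrogen.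

The two ends of this chain are C7 and N5, and those are the atoms that have to meet. Beside C7 stand its methyl group and N3. Beside N5 stand C8 and the phenyl ring, and the methyl group on C8 is one bond further off.

C7-N5 forms, and it is the one new bond of the step. No bond breaks outright. The other changes are among bonds already present, read from the drawn structures with the ring written in alternating single and double bonds. C7-N3 drops to a double bond. N1-C8 rises to a double bond. C8-N5 drops to a single bond. The formal charges on N3 and N1 are gone from the product.

The product has a five-membered ring. Three of its ring atoms are nitrogen and two are carbon. Read round the ring, they are C7, N3, N1, C8, N5, and back to C7. N3 and N1 are still bonded to each other and carry no substituent. N5 now sits between C7 and C8, with a bond to each, and it keeps its phenyl ring. C7 and C8 keep their methyl groups. One molecule goes in and one comes out, with the same atoms, and no partner takes part.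

How far a bond has come means the share that it has made of its change in Wiberg bond order between the path's two ends; energies are electronic, at B3LYP-D3(BJ)/def2-SVP, in the gas phase, counted from the minimum at the reactant end of the path. 5.0 kcal/mol is the barrier, -52.0 kcal/mol the reaction energy. The saddle point has C7-N5 at 2.48 Å (bond order 0.17). 10%: so far the forming bond has come at the saddle point; over 39 steps of the class, computed alike, the median is 11%, and the middle eight tenths run from 10% to 12%: this step lies at the lower edge of that span, within a point of its end. Cut in two at their median reaction energy, -50.8 kcal/mol, these steps stand so: the more downhill half has its saddle points at a median of 11%, the other half at 11%: within a point of each other: in this class the two halves do not part; this step is of the more downhill half. Its class beside two others computed alike, in the order of their median reaction energies; each gives that median and the median of how far the bonds have come at the saddle points: this step's class, 39 steps: -50.8 kcal/mol, 11%; a transfer of two hydrogens from an amine borane to an imine, 82 steps: -20.6 kcal/mol, 38%; a cheletropic loss of carbon monoxide from a cyclic ketone to a diene, 389 steps: +28.9 kcal/mol, 58%. Within one point of the median of this step's class: there lie eight of ten or more of its steps, and so much a next step of the class has to allow for. This step's reaction energy is better taken from ωB97M-V/def2-TZVP, which on the same geometries gives -59.3 kcal/mol. At ωB97M-V/def2-TZVP the median reaction energy for this step's class would be about -59 kcal/mol in place of -50.8 kcal/mol.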